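In `COC[CH2:7][OH:4].N#CC[N:5]=[CH2:8]>>COC[CH:7]=[O:4].N#CC[NH:5][CH3:8]`, the alcohol on the left carries its hydroxyl group, O4 with H4, on C7, and C7 also holds H7 and a methoxymethyl group. The imine beside it has a cyanomethyl group on N5, and C8 is a methylene end. As drawn, from left to right, this step is an uncatalysed transfer of two hydrogens from an alcohol to an imine.

Which bonds have to change? The drawing answers this one. H7-C7 breaks and H7-C8 forms; O4-H4 breaks and H4-N5 forms. C7-O4 rises to a double bond and C8-N5 drops to a single bond. The right-hand side thus shows an aldehyde group at C7, while N5 is a secondary amine that carries the former H4 and a methyl group built from C8 and the former H7.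

How high is the saddle point of this step? The saddle point and the minima on both sides were optimised at B3LYP-D3(BJ)/def2-SVP, and every other level here is a single point on those geometries. From here on, energies are given in electronic energy at B3LYP-D3(BJ)/def2-SVP in the gas phase and a barrier is counted from the separated molecules, unless something else is named. For the step as drawn, the calculation gives a barrier of 19.8 kcal/mol above the separated molecules, in electronic energy at B3LYP-D3(BJ)/def2-SVP in the gas phase.

What do the two other levels give for this saddle point? The first single point yields a barrier of 23.5 kcal/mol above the separated molecules, in electronic energy at ωB97X-D/def2-SVP//B3LYP-D3(BJ)/def2-SVP in the gas phase. Then comes a barrier of 30.3 kcal/mol above the separated molecules, in electronic energy at ωB97M-V/def2-TZVP//B3LYP-D3(BJ)/def2-SVP in the gas phase.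

What energy lies between the two sides of the step, the alcohol and imine on the left, the aldehyde and amine on the right? The level of the geometry gives a reaction energy of -7.2 kcal/mol between the separate, relaxed molecules of the two sides, in electronic energy at B3LYP-D3(BJ)/def2-SVP in the gas phase. The first single point yields a reaction energy of -8.0 kcal/mol between the separate, relaxed molecules of the two sides, in electronic energy at ωB97X-D/def2-SVP//B3LYP-D3(BJ)/def2-SVP in the gas phase. The second yields a reaction energy of -5.0 kcal/mol between the separate, relaxed molecules of the two sides, in electronic energy at ωB97M-V/def2-TZVP//B3LYP-D3(BJ)/def2-SVP in the gas phase.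

How far, then, does each barrier stand from the one at the level of the geometry, and in which direction? In electronic energy in the gas phase, the change from B3LYP-D3(BJ)/def2-SVP to ωB97X-D/def2-SVP//B3LYP-D3(BJ)/def2-SVP raises the barrier, counted from the separated molecules, by 3.7 kcal/mol. For the remaining level, in electronic energy in the gas phase, the change from B3LYP-D3(BJ)/def2-SVP to ωB97M-V/def2-TZVP//B3LYP-D3(BJ)/def2-SVP raises the barrier, counted from the separated molecules, by 10.5 kcal/mol.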